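Question: for the loss of dihydrogen from `C/C(=C\N)N=O`, how high is the barrier, and what does each level of theory give for it?

Start from the labelled structure `O=N/[C:4](=[CH:5]/[NH2:8])[CH3:3]`. C4 carries the nitroso group and the methyl carbon C3, and it is joined by a double bond to C5. C5 bears one hydrogen and the amino nitrogen N8. H3 is one of the methyl hydrogens on C3, and H8 is one of the two hydrogens on N8. The products are `[H]/[N:8]=[CH:5]\[C:4](N=O)=[CH2:3]` and `[H][H]`. Reading one side against the other, C3-H3 breaks, N8-H8 breaks, and H3-H8 forms. In the carbon and nitrogen chain that stays, C3-C4 rises to a double bond, C4-C5 drops to a single bond, and N8-C5 rises to a double bond. The nitroso group on C4 is drawn the same on both sides. At the saddle point the reacting atoms H3, C3, C4, C5, N8 and H8 form a ring of six atoms.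

Three questions are open. How high is the barrier at the level at which the geometries were optimised? What part does the dispersion term have in it? What do single points at the other levels give for the barrier and for the reaction energy?

The convention comes before any energy: barriers are counted from the minimum at the reactant end of the path; unless something else is named they are given in electronic energy, in the gas phase, at B3LYP-D3(BJ)/def2-SVP. For the climb to the saddle point the calculation finds a barrier in electronic energy above the minimum at the reactant end of the path at B3LYP-D3(BJ)/def2-SVP in the gas phase that comes to 82.6 kcal/mol. The way to the products comes with a reaction energy of 55.1 kcal/mol in electronic energy between the minima at the two ends of the path at B3LYP-D3(BJ)/def2-SVP in the gas phase.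

Next, the same method with the dispersion term left out. The single points yield a barrier in electronic energy above the minimum at the reactant end of the path at B3LYP/def2-SVP//B3LYP-D3(BJ)/def2-SVP in the gas phase that comes to 84.7 kcal/mol. As for the term itself, at B3LYP-D3(BJ)/def2-SVP, in electronic energy, the D3(BJ) dispersion term lowers the barrier, counted from the minimum at the reactant end of the path, by 2.1 kcal/mol. The two ends of the path are then separated by a reaction energy of 55.1 kcal/mol in electronic energy between the minima at the two ends of the path at B3LYP/def2-SVP//B3LYP-D3(BJ)/def2-SVP in the gas phase.

The remaining level differs in both method and basis set. Here the computed result is a barrier in electronic energy above the minimum at the reactant end of the path at ωB97M-V/def2-TZVP//B3LYP-D3(BJ)/def2-SVP in the gas phase that comes to 85.6 kcal/mol, alongside a reaction energy of 52.2 kcal/mol in electronic energy between the minima at the two ends of the path at ωB97M-V/def2-TZVP//B3LYP-D3(BJ)/def2-SVP in the gas phase. Set against the geometry's own level, in electronic energy in the gas phase, the change from B3LYP-D3(BJ)/def2-SVP to ωB97M-V/def2-TZVP//B3LYP-D3(BJ)/def2-SVP raises the barrier, counted from the minimum at the reactant end of the path, by 2.9 kcal/mol.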